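`[H]/[N:5]=[NH+:9]\[CH-:2]C.N[CH:6]=O`

Let us put the bonds on the board. C2-C6 forms, N5-H6 forms, and C6-H6 breaks. These three changes are what the drawn structures ask for, and we want to see how they come about.

The first partner is `[H]/[N:5]=[NH+:9]\[CH-:2]C`. In it C2 carries a formal negative charge and a methyl group, N9 next to it carries a formal positive charge, and N5 at the other end is drawn with a double bond to N9. The second partner is `N[CH:6]=O`, where C6 is the carbonyl carbon, holding an amino group, the oxygen and H6. The product is `C[CH:2]([C:6](N)=O)[NH:9][NH2:5]`. There C2 is joined to C6, and the former H6 sits on N5, which has become the terminal amino nitrogen of a hydrazine unit. The double bond N9-N5 drops to a single bond in the drawing.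

Now let us count the atoms that take part. Going round, we have C2, N9, N5, H6 and C6, so the reacting atoms form a ring of five atoms at the transition state. The three-atom chain of the first partner takes up both ends of one bond of the second partner, the carbon on one side and the hydrogen on the other.

What do we want to know? Where along the path does the transition state lie? Does the hydrogen leave C6 as it arrives at N5, or does one of these two changes wait for the other? And how high is the climb?

Two conventions go up on the board, and then we walk. For the energies, the level is B3LYP-D3(BJ)/def2-SVP in the gas phase and the energies are given in electronic energy, unless something else is named; a barrier is counted from the complex of the two partners. For the bonds, bond orders are Wiberg bond orders in the IAO basis.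

We start on the reactant side and look at three things in the molecule: the distance between the two carbons, the gap between N5 and H6, and the state of the bond that still holds H6 on the carbonyl carbon. The calculation gives us a point there: 25% into the stretch of the path in which the bonds change, the electronic energy at B3LYP-D3(BJ)/def2-SVP in the gas phase stands at 29.9 kcal/mol above the complex of the two partners; C2-C6 is 2.32 Å long (bond order 0.15), N5-H6 is 1.72 Å long (0.13), C6-H6 is 1.14 Å long (0.78).

Next comes the question of where the top is. According to the calculation, the transition state lies at 45% of the stretch of the path in which the bonds change. The height of that top comes out as a 38.4 kcal/mol barrier in electronic energy above the complex of the two partners at B3LYP-D3(BJ)/def2-SVP in the gas phase. Right beside it we write the second value, a 38.8 kcal/mol barrier in electronic energy above the complex of the two partners at ωB97M-V/def2-TZVP//B3LYP-D3(BJ)/def2-SVP in the gas phase.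

Beyond the top, the thing to watch is where H6 now belongs, and how the two carbons stand to one another at that same place. The calculation gives a point on the product side: 74% into the stretch of the path in which the bonds change, the electronic energy at B3LYP-D3(BJ)/def2-SVP in the gas phase stands at 15.1 kcal/mol above the complex of the two partners; C2-C6 is 2.02 Å long (bond order 0.66), N5-H6 is 1.04 Å long (0.85), C6-H6 is 1.90 Å long (0.08).

That leaves our question about the hydrogen and its two partners, C6 and N5. The calculation finds that along the path N5-H6 and C6-H6 change together.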